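`C=[C:2]1[CH-:8][C@H:1](C)[N+:4]1(N)N`

Student: When the four-membered ring in this zwitterion opens, what happens along the way, and where does the energy peak?

Look at the ring in which the bonds change. It has four atoms: N4, C2, C8 and C1. The starting structure is `C=[C:2]1[CH-:8][C@H:1](C)[N+:4]1(N)N`. N4 carries a formal positive charge and two amino groups, and it is bonded to both C2 and C1. C8 is the carbanion carbon with the formal negative charge, and it sits between C2 and C1. C2 bears a methylene group outside the ring, and C1 bears a methyl group.

The product is `C=[C:2](/[CH:8]=[CH:1]\C)[N:4](N)N`, an open chain without formal charges. Comparing the two drawings tells you what must happen. N4-C1 breaks, and that opens the ring. C8-C1 rises to a double bond. N4 stays attached to C2 and keeps its two amino groups.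

That leaves several things open. How high is the climb? Where on the way does the transition state lie? How long is N4-C1 at different places on the path, and how much bonding remains in it there? Does the ring open in one go, or is there a stop on the way?

Two conventions are needed for the walk. For the energies, what follows is electronic energy at B3LYP-D3(BJ)/def2-SVP in the gas phase wherever nothing else is named, with each barrier counted from the minimum at the reactant end of the path. For the bonding, by bond order is meant the Wiberg bond order in the IAO basis.

Start near the reactant end and keep your eye on the bond that has to go: the calculation gives that at 2% of the stretch of the path in which the bonds change the electronic energy at B3LYP-D3(BJ)/def2-SVP in the gas phase is 3.5 kcal/mol above the minimum at the reactant end of the path, with N4-C1 at 1.65 Å (bond order 0.80).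

Next, ask for the top of the path. The calculation places it as follows: the transition state lies at 34% of the stretch of the path in which the bonds change. There the calculation gives a barrier of 10.5 kcal/mol in electronic energy above the minimum at the reactant end of the path at B3LYP-D3(BJ)/def2-SVP in the gas phase. On the same geometries, a second method gives a barrier of 13.4 kcal/mol in electronic energy above the minimum at the reactant end of the path at ωB97M-V/def2-TZVP//B3LYP-D3(BJ)/def2-SVP in the gas phase. As for its character, judged by how far the bond changes have come, the transition state is early.

Now the question of a stop on the way. According to the calculation, the path runs in one stage. You can also ask where the breaking bond passes its midpoint, and the calculation finds that N4-C1 reaches half of its change at 43% of the stretch of the path in which the bonds change.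

Finally, move on toward the product end and look once more at the distance between N4 and C1, and at the energy of the opened chain there: the calculation gives that at 74% of the stretch of the path in which the bonds change the electronic energy at B3LYP-D3(BJ)/def2-SVP in the gas phase is -2.2 kcal/mol above the minimum at the reactant end of the path, with N4-C1 at 2.21 Å (bond order 0.15).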